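`CCC(=O)C[N:1]1CCCC1.[CH3:3][Br:4]`

Two bonds change in this step: N1-C3 forms and C3-Br4 breaks. The reaction as drawn is `CCC(=O)C[N:1]1CCCC1.[CH3:3][Br:4]>>CCC(=O)C[N+:1]1([CH3:3])CCCC1.[Br-:4]`. The step drawn here, read from left to right, is a Menshutkin reaction (an amine with an alkyl halide).

The amine holds a saturated five-membered ring of four carbons and one nitrogen. That nitrogen is N1. Outside the ring, N1 carries a methylene group, and this group leads on to a ketone carbonyl with an ethyl group on its other side. The partner is a methyl group on bromine: C3 carries three hydrogens and Br4.

C3 is the atom at which both changes meet. It is bonded to Br4 on the left of the arrow and to N1 on the right, and its three hydrogens stay on it throughout. N1 has three bonds to carbon on the left and four on the right, and on the right it bears a formal positive charge. Br4 has one bond on the left and none on the right, where it stands as a free bromide ion with a formal negative charge. The left side holds two neutral molecules, the right side a cation and an anion, and the total charge stays zero. The ketone carbonyl, the ethyl group, the methylene group and the ring keep all their bonds.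

Two things are open: where the transition state stands on the path, and how high the step is. Throughout, energies are given in electronic energy at B3LYP-D3(BJ)/ma-def2-SVP (with p functions on hydrogen) in a conductor-like polarizable continuum model of acetonitrile, unless something else is named, and a barrier is counted from the complex of the two partners; the geometries were optimised in that medium too. The bond orders are of Wiberg's kind, in the IAO basis. The path runs in one stage.

What are the distances N1-C3 and C3-Br4 at the opening of the stretch? 3% into the stretch of the path in which the bonds change, the electronic energy at B3LYP-D3(BJ)/ma-def2-SVP (with p functions on hydrogen) in a conductor-like polarizable continuum model of acetonitrile stands at 2.9 kcal/mol above the complex of the two partners; N1-C3 is 2.58 Å long (bond order 0.07), C3-Br4 is 2.05 Å long (0.90).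

Where on the path does the transition state lie? The transition state lies at 37% of the stretch of the path in which the bonds change. Judged by how far the bond changes have come, the transition state is early.

How high is it? For the climb the calculation finds a 7.8 kcal/mol barrier in electronic energy above the complex of the two partners at B3LYP-D3(BJ)/ma-def2-SVP (with p functions on hydrogen) in a conductor-like polarizable continuum model of acetonitrile. Beside it stands a 12.4 kcal/mol barrier in electronic energy above the complex of the two partners at ωB97M-V/def2-TZVP//B3LYP-D3(BJ)/ma-def2-SVP (with p functions on hydrogen) in a conductor-like polarizable continuum model of acetonitrile.

How do N1-C3 and C3-Br4 stand past the transition state? 77% into the stretch of the path in which the bonds change, the electronic energy at B3LYP-D3(BJ)/ma-def2-SVP (with p functions on hydrogen) in a conductor-like polarizable continuum model of acetonitrile stands at 6.4 kcal/mol below the complex of the two partners; N1-C3 is 1.81 Å long (bond order 0.73), C3-Br4 is 2.70 Å long (0.14). At 77% of that stretch the path is not yet at its end: the energy there lies 19.8 kcal/mol above the minimum at the product end of the path. The calculation gives a reaction energy of -26.2 kcal/mol in electronic energy between the minima at the two ends of the path at B3LYP-D3(BJ)/ma-def2-SVP (with p functions on hydrogen) in a conductor-like polarizable continuum model of acetonitrile.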